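Let us take our time with the board. On the left stands `COC(=O)O[c:1]1cc[c:8]([O:6][CH2:7]/[CH:10]=[CH:9]/C)[cH:11][cH:2]1`, a benzene ring with two oxygen substituents at opposite corners. On C8 sits O6, and O6 carries a chain: the methylene carbon C7, then C10, which is double-bonded to C9, and C9 bears a methyl group. On C1 sits the other oxygen, which joins the ring to a methoxycarbonyl group. C11 is the ring carbon next to C8, C2 is the ring carbon next to C1, and C11 and C2 are bonded to each other; each holds a hydrogen.

On the right we draw `COC(=O)O[C:1]1=[CH:2][C@H:11]([C@H:9](C)[CH:10]=[CH2:7])[C:8](=[O:6])C=C1`. Here C8 carries O6 as a ketone oxygen, and C11 holds a hydrogen and the carbon C9. C9 bears the methyl group and C10, and C10 ends in the methylene carbon C7. The methoxycarbonyloxy group remains on C1.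

As drawn, from left to right, this step is a Claisen-type [3,3]-sigmatropic rearrangement of an allyl vinyl or allyl aryl ether, sulfide or amine.

We want to follow the bonds as they change, and by bond order is meant the Wiberg bond order in the IAO basis, by charge the IAO charge. Comparing the two drawings, C11-C9 forms and O6-C7 breaks. C8-O6 rises to a double bond, and C7-C10 rises to a double bond. C10-C9 drops to a single bond, and C11-C8 drops to a single bond. In the remainder of the carbon ring, C11-C2 drops to a single bond and C2-C1 rises to a double bond. Six of the eight labelled atoms, C8, O6, C7, C10, C9 and C11, form the ring of the transition state, its shape is a boat, and C11-C2 and C2-C1 lie outside that ring.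

Three things stay open on our board. How high is the barrier? Where along the stretch of changing bonds does the transition state lie? And do O6-C7 and C11-C9 change together, or one after the other?

Let us now put heights next to the atoms, and energies are given in electronic energy at B3LYP-D3(BJ)/def2-SVP in the gas phase, unless something else is named, and a barrier is counted from the minimum at the reactant end of the path. Take the place of the saddle point. The transition state comes at 60% of the stretch of the path in which the bonds change. Judged by how far the bond changes have come, the transition state is central.

What do the forming bond and the breaking bond look like at that point? At 60% of the stretch of the path in which the bonds change the electronic energy at B3LYP-D3(BJ)/def2-SVP in the gas phase is 34.0 kcal/mol above the minimum at the reactant end of the path, with C11-C9 at 2.29 Å (bond order 0.34), O6-C7 at 2.36 Å (0.17). The climb on this path comes out as a 34.0 kcal/mol barrier in electronic energy above the minimum at the reactant end of the path at B3LYP-D3(BJ)/def2-SVP in the gas phase, and right beside it we write a 41.8 kcal/mol barrier in electronic energy above the minimum at the reactant end of the path at ωB97M-V/def2-TZVP//B3LYP-D3(BJ)/def2-SVP in the gas phase.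

Now the question of sequence. The path runs in one stage. Along the path O6-C7 changes before C11-C9. We can place each of the two bonds on the stretch. O6-C7 is half changed at 32% of the stretch of the path in which the bonds change, and C11-C9 is half changed at 69% of that stretch.

Beyond the saddle point we stay with the same two bonds, C11-C9 and O6-C7. Then we look at the tail of the stretch. At 99% of the stretch of the path in which the bonds change the electronic energy at B3LYP-D3(BJ)/def2-SVP in the gas phase is 24.0 kcal/mol above the minimum at the reactant end of the path, with C11-C9 at 1.69 Å (bond order 0.84), O6-C7 at 2.67 Å (0.02). At 99% of that stretch the path is not yet at its end: the energy there lies 11.0 kcal/mol above the minimum at the product end of the path. The step has a reaction energy in electronic energy between the minima at the two ends of the path at B3LYP-D3(BJ)/def2-SVP in the gas phase that comes to 13.0 kcal/mol.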